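In `[CH:6]#[N+:8][NH-:3].CC(=O)O[C:5]1=[CH:1]CCC1>>CC(=O)O[C@:5]12CCC[C@H:1]1[CH:6]=[N:8][NH:3]2` the bonds to be made are C6-C1 and N3-C5, and no bond has to be broken outright. As drawn, from left to right, this step is a 1,3-dipolar cycloaddition of a nitrile imine to an alkene. One reactant, `[CH:6]#[N+:8][NH-:3]`, is a three-atom chain: C6 carries one hydrogen and a triple bond to N8, which bears the formal positive charge, and N8 is joined to N3, which carries one hydrogen and the formal negative charge. The other reactant, `CC(=O)O[C:5]1=[CH:1]CCC1`, is an acetate ester built on a ring of five carbons; the ester oxygen is attached to C5, and C5 is double-bonded to C1, which carries one hydrogen. The product, `CC(=O)O[C@:5]12CCC[C@H:1]1[CH:6]=[N:8][NH:3]2`, is neutral as drawn and has two rings of five atoms sharing C1-C5: the carbon ring of the reactant and a new ring of C5, C1, C6, N8 and N3. C6-C1 ties the terminal carbon of the chain to the ring carbon C1, and N3-C5 ties the terminal nitrogen to the carbon bearing the ester oxygen. C1-C5 drops to a single bond. C6-N8 is a double bond in the product. C5 and C1 are drawn with defined configuration. A reaction energy is the difference between the separate, relaxed molecules of the two sides; one set of geometries, optimised at B3LYP-D3(BJ)/def2-SVP, serves both levels; the comparison is of electronic energies in the gas phase. At B3LYP-D3(BJ)/def2-SVP this step's reaction energy is -69.7 kcal/mol; at B3LYP-D3(BJ)/def2-TZVP it is -63.3 kcal/mol; the shift is +6.4 kcal/mol. Among the 323 steps counted for this class, the median shift is +6.8 kcal/mol and eight of ten fall between +5.8 kcal/mol and +9.1 kcal/mol; this step is among those counted and lies inside that span. With a further step of this class in hand, its reaction energy at B3LYP-D3(BJ)/def2-SVP plus 6.8 kcal/mol stands for the one at B3LYP-D3(BJ)/def2-TZVP, with a margin of 2.3 kcal/mol (how far that span reaches from its median); the margin is on the shift between the two levels alone, not on how accurate either level is. Worked on this step, -69.7 kcal/mol plus 6.8 kcal/mol makes -62.9 kcal/mol, where B3LYP-D3(BJ)/def2-TZVP gives -63.3 kcal/mol, 0.4 kcal/mol away, inside the margin. With the geometries unchanged, a better level, ωB97M-V/def2-TZVP, gives this step a reaction energy of -75.6 kcal/mol.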